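`COc1cccc([N+:8]([CH-:4][CH:6]=[CH2:1])=[CH2:3])c1`

The bonds to follow are C3-C1, C4-C6, C6-C1 and N8-C3, in the reaction `COc1cccc([N+:8]([CH-:4][CH:6]=[CH2:1])=[CH2:3])c1>>COc1cccc([N:8]2[CH:4]=[CH:6][CH2:1][CH2:3]2)c1`. The reactant is an open-chain molecule, neutral overall, with two formal charges: N8 carries the positive charge and C4 the negative one. N8 is double-bonded to C3, a methylene end, and single-bonded to C4 and to an aromatic ring with a methoxy group meta to N8. C4 carries one hydrogen and a vinyl group, whose inner carbon is C6 and whose terminal methylene carbon is C1. C3 and C1 stand at the two ends of the five-atom chain C3, N8, C4, C6, C1. The new bond C3-C1 forms between these ends and closes the chain to a ring. N8-C3 drops to a single bond, C6-C1 drops to a single bond, and C4-C6 rises to a double bond; no bond breaks. The product is a neutral dihydropyrrole with a five-membered ring, in which N8 is an uncharged nitrogen with three single bonds and C4 and C6 are the two alkene carbons.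

The numbers of 35 reactions of our own computing, each, as drawn, a 1,5-electrocyclisation of a C-vinyl azomethine ylide, stand together on a card (a summary in numbers, counted over reactions of one class) of this reaction's class; all of them start from an azomethine ylide with a CH2 end, a vinyl group as the only group on its other carbon and a carbon group other than methyl on nitrogen. Measured from the minimum at the reactant end of the path, every barrier here is an electronic energy at ωB97M-V/def2-TZVP//B3LYP-D3(BJ)/def2-SVP in the gas phase. 8.1 kcal/mol is the card's median barrier, and 7.6 kcal/mol to 9.4 kcal/mol holds eight of ten of its barriers. Estimating each member by the median of all the others gives a mean absolute error of 0.8 kcal/mol, and 89% of the members come out within two kcal/mol. Made without this reaction, the estimate is 8.1 kcal/mol. This reaction's own calculation finds a barrier of 8.2 kcal/mol. This reaction's barrier falls inside the span of eight of ten of the card's barriers. The estimate came out 0.1 kcal/mol too low, a miss smaller than the card's mean error of 0.8 kcal/mol. At the saddle point, C3-C1 measures 2.46 Å to 2.52 Å in eight of ten of the card's reactions, 2.49 Å by the card's estimate and 2.49 Å in the calculation.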